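In the reaction as drawn, `CO[B:7](OC)[CH2:5][C:4](C1CCC1)=[O:8]>>CO[B:7](OC)[O:8][C:4](C1CCC1)=[CH2:5]`, two methoxy groups sit on boron B7, a cyclobutyl ring sits on the carbonyl carbon C4, and the methylene carbon C5 stands between B7 and C4. As drawn, from left to right, this step is a 1,3-shift of boron from carbon to oxygen in an alpha-boryl ketone. The reactant is a neutral ketone. Its carbonyl carbon C4 has three partners: O8 by a double bond, C5 by a single bond, and one carbon of the cyclobutyl ring, a ring of four carbons. C5 bears two hydrogens besides C4 and B7. B7 has three partners as well: C5 and the two methoxy oxygens. The reacting atoms form an open chain, B7, C5, C4, O8, with three bonds from end to end, and boron and the carbonyl oxygen stand at its two ends. Four bonds change among these atoms. B7-O8 forms, and this new bond joins the two ends of the chain. B7-C5 breaks. C5-C4 rises to a double bond. C4-O8 drops to a single bond. No hydrogen moves, and no bond inside the cyclobutyl ring or the methoxy groups changes as drawn. The product is neutral as well. What is new in it is a carbon-carbon double bond between C4 and the methylene end C5, and a boron-oxygen bond from B7 to O8: boron now bears three oxygens, O8 links boron to C4, C4 bears the cyclobutyl ring, O8 and C5, and C5 bears two hydrogens and C4 alone. On geometries from B3LYP-D3(BJ)/def2-SVP throughout: electronic energies in the gas phase, with barriers from the reactant at its lowest located minimum. Between B3LYP-D3(BJ)/def2-SVP and B3LYP-D3(BJ)/def2-TZVP this step's barrier moves by +1.3 kcal/mol: from 29.1 kcal/mol to 30.4 kcal/mol. Eight of ten of the 50 steps of its class computed alike show a move between +0.7 kcal/mol and +1.7 kcal/mol, with a median of +1.4 kcal/mol: this step lies inside that span. A next step of this class computed alike: its barrier at B3LYP-D3(BJ)/def2-SVP plus the class's median, give or take 0.7 kcal/mol, is what to expect at B3LYP-D3(BJ)/def2-TZVP: it held in eight of ten or more of these steps. On this step itself 29.1 kcal/mol with the median added gives 30.5 kcal/mol, 0.1 kcal/mol from the 30.4 kcal/mol at B3LYP-D3(BJ)/def2-TZVP: within that allowance; with nothing added the two barriers lie 1.3 kcal/mol apart; this step is one of the 50 steps counted.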